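`C[C@@H:3]1[CH:9]=[C:5](C(F)(F)F)[CH2:7][O:8][C:2]1=O`

A: A methyl group sits on C3, right beside the carbonyl carbon C2, and a trifluoromethyl group sits on C5, at one end of the ring double bond: `C[C@@H:3]1[CH:9]=[C:5](C(F)(F)F)[CH2:7][O:8][C:2]1=O>>C/[CH:3]=[CH:9]/[C:5](C(F)(F)F)=[CH2:7].O=[C:2]=[O:8]`.

B: What does the ring on the left look like?

A: The reactant is a cyclic ester with six ring atoms. From C3 the ring runs to C9, on by the double bond to C5, then to the methylene carbon C7, to the ring oxygen O8, and through C2 back to C3.

B: And on the right of the arrow, where does C2 end up?

A: C2 leaves with its carbonyl oxygen and with O8, and those three atoms are the carbon dioxide.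

B: Which bonds have to go for that?

A: C3-C2 breaks and C7-O8 breaks. These two ring bonds are all that hold the carbon dioxide unit to the rest.

B: What remains of the ring?

A: An open chain of four carbons: C3, C9, C5 and C7. The methyl group stays on C3 and the trifluoromethyl group stays on C5.

B: Where do the double bonds stand in that chain?

A: C3-C9 rises to a double bond and C5-C7 rises to a double bond, while C9-C5 drops to a single bond. O8-C2 rises to a double bond, and that completes the carbon dioxide.

B: So the product is a diene with a methylene end at C7. What does it cost to reach the saddle point of this step?

A: No structure was relaxed in a solvent: each number there rests on single points at the gas-phase geometries and is set against the gas phase; energies are electronic, at B3LYP-D3(BJ)/def2-SVP, the barrier counted from the minimum at the reactant end of the path; 0.5 kcal/mol or less counts as about the same.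

A: The calculation finds a barrier of 40.2 kcal/mol in the gas phase.

B: The conductor-like model lowers the barrier by 0.7 kcal/mol in acetonitrile and lowers it by 0.3 kcal/mol in toluene: the second counts as about the same as in the gas phase.

A: SMD lowers the barrier by 0.5 kcal/mol in acetonitrile and leaves it unchanged to the tenth of a kcal/mol in toluene: both count as about the same as in the gas phase.

B: The conductor-like model and SMD lie within 0.5 kcal/mol of each other in the barrier, for each solvent.

A: By charge is meant the IAO charge.

B: The labelled atoms are the carbonyl carbon C2, C3 with its methyl group, C5 with its trifluoromethyl group, the methylene carbon C7, the ring oxygen O8, and C9 between C3 and C5; C3-C2 and C7-O8 break, C3-C9, C5-C7 and O8-C2 rise to double bonds, and C9-C5 drops to a single bond.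

A: At the transition state the labelled atoms bear about as much charge, signs aside, as at the reactant end of the path: within 0.10 e.

B: In every 100 of the 8,461 steps computed alike whose labelled atoms bear about as much charge, signs aside, at the transition state, within 0.10 e, acetonitrile in the conductor-like model lowers the barrier in 54, raises it in 13 and leaves it about the same in 33: this step belongs to the 54 with the lower barrier; in SMD acetonitrile leaves this step's barrier about the same.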